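`C[C:8](CC#N)=[CH2:4].Clc1ccc([C:3](=[O:6])[O:9][OH:2])cc1`

What does replacing the 4-chlorophenyl group on C3 by a 3-cyanophenyl group do to the barrier and the transition state of the step `C[C:8](CC#N)=[CH2:4].Clc1ccc([C:3](=[O:6])[O:9][OH:2])cc1>>C[C@@:8]1(CC#N)[CH2:4][O:2]1.Clc1ccc([C:3]([OH:6])=[O:9])cc1`?

In the 3-cyanophenyl member the peracid is `N#Cc1cccc([C:3](=[O:6])[O:9][OH:2])c1`. C3 carries the varied aryl group, O6 and O9, and the chlorine or cyano group stands on the ring, away from the reacting atoms. C4 is the methylene end of the alkene `[CH2:4]=[C:8](C)CC#N`, and C8 bears its methyl and cyanomethyl groups. O2 carries H2 and is bonded to O9. C4-O2, C8-O2 and H2-O6 form, while O2-H2 and O2-O9 break.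

From the structures one would expect electron withdrawal from the ring to make the peroxide oxygen more electrophilic. The forecaster reasoned that such withdrawal should also stabilise the carboxylate character developing on O6 and O9. It judged that both groups would withdraw electrons, with the cyano group the stronger acceptor. The forecaster thought that para chlorine would have a mild net effect, and that the inductive pull of the meta cyano group would outweigh it. The forecaster assumed that the shared alkene would add nothing to the difference. It expected the 3-cyanophenyl member to have the lower barrier, and it expected the gap to be that between a strong and a mild acceptor.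

Energies are given in electronic energy at ωB97M-V/def2-TZVP//B3LYP-D3(BJ)/def2-SVP in the gas phase and a barrier is counted from the separated molecules, unless something else is named. On the direction of the effect, the blind forecast that the 3-cyanophenyl member would have the lower barrier holds: the barrier in electronic energy above the separated molecules at ωB97M-V/def2-TZVP//B3LYP-D3(BJ)/def2-SVP in the gas phase for the 4-chlorophenyl member, 22.4 kcal/mol, is higher than that for the 3-cyanophenyl member, 21.3 kcal/mol. The blind forecast of 1.5 kcal/mol for the gap by which the 3-cyanophenyl member would lie below the other, both barriers taken in electronic energy above the separated molecules at ωB97M-V/def2-TZVP//B3LYP-D3(BJ)/def2-SVP in the gas phase, came out 0.4 kcal/mol too large, which counts as a hit. In the direct comparison of the two members, the barrier in electronic energy above the separated molecules at ωB97M-V/def2-TZVP//B3LYP-D3(BJ)/def2-SVP in the gas phase of the 3-cyanophenyl member lies 1.1 kcal/mol below that of the 4-chlorophenyl member.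

Now the transition states, where by bond order is meant the Wiberg bond order in the IAO basis, by charge the IAO charge, at B3LYP-D3(BJ)/def2-SVP. The optimised structures have 2.07 Å for C4-O2 and 2.07 Å for C8-O2 and 1.58 Å for H2-O6 and 1.02 Å for O2-H2 and 1.84 Å for O2-O9 at the transition state of the 4-chlorophenyl member, and 2.08 Å for C4-O2 and 2.09 Å for C8-O2 and 1.61 Å for H2-O6 and 1.01 Å for O2-H2 and 1.83 Å for O2-O9 at the transition state of the 3-cyanophenyl member. C3 carries O6, the atom that receives H2, so the hydrogen transfer is the place to begin. H2-O6 at the transition state of the 4-chlorophenyl member, 1.58 Å, is longer than O2-H2, 1.02 Å, and H2-O6 at the transition state of the 3-cyanophenyl member, 1.61 Å, is longer than O2-H2, 1.01 Å.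

Then O9, the other oxygen on C3. At the transition state of the 4-chlorophenyl member, O2-O9 is further along than H2-O6, and O2-O9 is further along than O2-H2 at the transition state of the 4-chlorophenyl member. At the transition state of the 3-cyanophenyl member, H2-O6 is less advanced than O2-O9, and at the transition state of the 3-cyanophenyl member, O2-H2 is less advanced than O2-O9.

The alkene carbons remain. C4-O2 at the transition state of the 4-chlorophenyl member, 2.07 Å, and C8-O2, 2.07 Å, are about the same, and at the transition state of the 4-chlorophenyl member, C4-O2 and C8-O2 are about equally far along. C4-O2 at the transition state of the 3-cyanophenyl member, 2.08 Å, and C8-O2, 2.09 Å, are about the same, and at the transition state of the 3-cyanophenyl member, C4-O2 and C8-O2 are about equally far along. Set against the transfer of H2, at the transition state of the 4-chlorophenyl member, C4-O2 is further along than O2-H2, and at the transition state of the 3-cyanophenyl member, O2-H2 is less advanced than C4-O2.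

Across the reacting atoms, the two members are about the same in the C4-O2 distance, the C8-O2 distance, the O2-H2 distance, the O2-O9 distance, the charge on C4, the charge on C8, the charge on O2, the charge on H2, the charge on O9 and the charge on O6, all at the transition state. On the position along the path, the transition state is early in both members.

The step ends in an epoxide closed by C4, C8 and O2, and in a carboxylic acid with the former H2 on O6. The reaction energy in electronic energy between the separate, relaxed molecules of the two sides at ωB97M-V/def2-TZVP//B3LYP-D3(BJ)/def2-SVP in the gas phase for the 4-chlorophenyl member, -51.9 kcal/mol, and that for the 3-cyanophenyl member, -52.5 kcal/mol, are about the same.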